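Let us begin with what the forecaster had in front of it: the two structures, the bonds that change, the level and the medium, and of the calculation's numbers nothing at all. We put the step on the board as it was drawn: `CC(=O)[C:7]#[N+:8][N-:1]C.c1cncc([C:3]#[CH:2])c1>>CC(=O)[c:7]1[n:8][n:1](C)[c:3](-c2cccnc2)[cH:2]1`. The step drawn here, read from left to right, is a 1,3-dipolar cycloaddition of a nitrile imine to an alkyne. Partner A is `C[N-:1][N+:8]#[C:7]C(C)=O`, which bears N1, C7 and N8, and partner B is `[CH:2]#[C:3]c1cccnc1`, which bears C2 and C3.

Let us read the drawing slowly. In partner A a methyl group stands on N1, N1 is joined to N8, N8 is triple-bonded to C7, and C7 carries the acetyl group. The formal charges are a minus on N1 and a plus on N8. In partner B the triple bond runs between C2 and C3. C2 is the terminal carbon with its hydrogen, and C3 carries the pyridine ring. Two bonds form, C7-C2 and N1-C3. The product holds a ring of five atoms, and the methyl group, the acetyl group and the pyridine ring all stay on it.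

What would somebody make of that drawing with no computer at hand? The forecaster reasoned that the ring should close in a single pericyclic pass. It argued that the only cost would be bending the two partners toward each other against their closed-shell repulsion. It judged the dipole to be high in energy and very reactive. It thought both partners somewhat electron-poor, and it reasoned that this should weaken the main frontier-orbital interaction and push the barrier up a little. The forecaster concluded that the reactivity of the dipole should still keep that barrier low.

On the geometry, the forecaster reasoned that the acetyl group would make C7 the more electrophilic end. It expected C7 to reach for C2, which it pictured as the most electron-rich site of the alkyne, a mistaken picture by its own reading of the pyridine, since a withdrawing ring on C3 would make C2 the electrophilic end. It thought the pyridine ring on C3 mildly withdrawing, and it expected N1 to lag, with its bond to C3 closing later. The forecaster expected an uneven geometry, with C7-C2 noticeably shorter than N1-C3. The forecaster concluded that so strongly downhill a reaction should reach its transition state early, with long forming bonds and little change in the fragments.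

Now we go to the calculation. Here the level is ωB97M-V/def2-TZVP//B3LYP-D3(BJ)/def2-SVP in the gas phase, energies are told in electronic energy with zero-point energy and a barrier is measured from the separated molecules, save where something else is named. What shape does the path take? The path runs in one stage. For the climb to the saddle point the calculation gives a barrier that comes to 5.8 kcal/mol in electronic energy with zero-point energy above the separated molecules at ωB97M-V/def2-TZVP//B3LYP-D3(BJ)/def2-SVP in the gas phase. The blind forecast of 11.0 kcal/mol for the barrier in electronic energy with zero-point energy above the separated molecules at ωB97M-V/def2-TZVP//B3LYP-D3(BJ)/def2-SVP in the gas phase was 5.2 kcal/mol too high.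

Let us pull that saddle point apart into its two partners. The bill opens with 10.7 kcal/mol of electronic energy to distort partner A into its transition-state shape at B3LYP-D3(BJ)/def2-SVP in the gas phase. Next to it stands 2.1 kcal/mol of electronic energy to distort partner B into its transition-state shape at B3LYP-D3(BJ)/def2-SVP in the gas phase. Set against these is an electronic interaction energy of -13.0 kcal/mol between the two distorted partners at the transition state at B3LYP-D3(BJ)/def2-SVP in the gas phase. Now the frontier orbitals. The gap from the HOMO of partner A to the LUMO of partner B at B3LYP-D3(BJ)/def2-SVP, 5.0 eV, is smaller than the gap from the HOMO of partner B to the LUMO of partner A at B3LYP-D3(BJ)/def2-SVP, 5.3 eV. Over the whole step we have a reaction energy of -109.3 kcal/mol in electronic energy with zero-point energy between the separate, relaxed molecules of the two sides at ωB97M-V/def2-TZVP//B3LYP-D3(BJ)/def2-SVP in the gas phase.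

Back to the two new bonds, one at a time. The optimised structure has C7-C2 measuring 2.21 Å at the transition state. The forecast of 2.20 Å for C7-C2 was 0.01 Å too short, which counts as a hit. On the nitrogen side of the ring we find N1-C3 measuring 2.87 Å. The forecast of 2.45 Å for N1-C3 was 0.42 Å too short. For scale, we write beside them C7-C2 measuring 1.42 Å at the product end of the path and N1-C3 measuring 1.38 Å.

Lengths give us distance, so let us also count the bonding. Bond orders are Wiberg bond orders in the IAO basis and charges are IAO charges, at B3LYP-D3(BJ)/def2-SVP. The saddle point carries C7-C2 with a bond order of 0.22 at the transition state and N1-C3 with a bond order of 0.08. Among the bonds the partners brought with them we read N8-N1 with a bond order of 1.54, C7-N8 with a bond order of 1.95 and C2-C3 with a bond order of 2.62. Between the partners, partner A has taken up 0.04 e of charge at the transition state, and partner B has given up 0.04 e of charge at the transition state. How far has each new bond come? C7-C2 stands at 17% of its change in bond order at the transition state, and N1-C3 stands at 6% of its change in bond order. The two forming bonds have made 11% of their change in bond order on average. Along the path C7-C2 changes before N1-C3. The blind forecast that the transition state would be early holds: this is an early transition state.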